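Start with the alkyne `[CH:4]#[C:6]C(OC)OC`. Its terminal carbon C4 carries one hydrogen, and its inner carbon C6 carries a carbon with two methoxy groups on it. The other partner, `[BH:2]1OCCO1`, is a ring of five atoms: two carbons, two oxygens and a boron. Its boron B2 sits between the two oxygens and holds the one hydrogen H2. The step as drawn is `COC(OC)[C:6]#[CH:4].C1CO[BH:2]O1>>COC(OC)/[CH:6]=[CH:4]/[B:2]1OCCO1`. The step drawn here, read from left to right, is a hydroboration of an alkyne by a free monomeric borane, boron and hydrogen adding to one side over four centres. Reading the labels, C4-B2 forms, C6-H2 forms and B2-H2 breaks. What does that cost, and how far does the figure move when the kind of energy, the method or the surrounding medium is changed?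

Unless something else is named, barriers are counted from the separated molecules and given in electronic energy, in the gas phase, at ωB97M-V/def2-TZVP//B3LYP-D3(BJ)/def2-SVP. On that footing the climb to the saddle point comes out as a 32.2 kcal/mol barrier above the separated molecules, in electronic energy at ωB97M-V/def2-TZVP//B3LYP-D3(BJ)/def2-SVP in the gas phase. Zero-point energy is the next thing to put in, and with it the calculation has a 32.2 kcal/mol barrier above the separated molecules, in electronic energy with zero-point energy at ωB97M-V/def2-TZVP//B3LYP-D3(BJ)/def2-SVP in the gas phase. Enthalpy gives a 31.7 kcal/mol barrier above the separated molecules, in enthalpy at ωB97M-V/def2-TZVP//B3LYP-D3(BJ)/def2-SVP in the gas phase. Free energy is next, and here the saddle point stands at a 44.6 kcal/mol barrier above the separated molecules, in free energy (harmonic, 1 atm) at ωB97M-V/def2-TZVP//B3LYP-D3(BJ)/def2-SVP in the gas phase.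

Soft vibrations get a separate treatment in the next figure. The treatment of low modes after Grimme gives each vibration an entropy between that of a harmonic oscillator and that of a free rotor, closer to the rotor the softer the vibration, while zero-point energy and enthalpy stay harmonic. Handled that way, the step has a 45.1 kcal/mol barrier above the separated molecules, in free energy (low modes after Grimme, 1 atm) at ωB97M-V/def2-TZVP//B3LYP-D3(BJ)/def2-SVP in the gas phase. Harmonic modes again, with the other standard state, give a 42.7 kcal/mol barrier above the separated molecules, in free energy (harmonic, 1 M) at ωB97M-V/def2-TZVP//B3LYP-D3(BJ)/def2-SVP in the gas phase. The low-mode treatment under that same standard state gives a 43.2 kcal/mol barrier above the separated molecules, in free energy (low modes after Grimme, 1 M) at ωB97M-V/def2-TZVP//B3LYP-D3(BJ)/def2-SVP in the gas phase.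

The geometries can stay as they are while the method is swapped. Keeping the structures of the saddle point and of the minima on both sides as B3LYP-D3(BJ)/def2-SVP gave them, the barrier in electronic energy above the separated molecules in the gas phase is 30.1 kcal/mol at B3LYP-D3(BJ)/def2-SVP, 35.5 kcal/mol at B3LYP-D3(BJ)/def2-TZVP, 32.7 kcal/mol at M06-2X/def2-TZVP, 23.5 kcal/mol at PBE0-D3(BJ)/def2-SVP and 32.2 kcal/mol at ωB97M-V/def2-TZVP. Taken one at a time, set against B3LYP-D3(BJ)/def2-SVP, B3LYP-D3(BJ)/def2-TZVP//B3LYP-D3(BJ)/def2-SVP raises the barrier, counted from the separated molecules, by 5.4 kcal/mol; both barriers are in electronic energy in the gas phase. Next, set against B3LYP-D3(BJ)/def2-SVP, M06-2X/def2-TZVP//B3LYP-D3(BJ)/def2-SVP raises the barrier, counted from the separated molecules, by 2.6 kcal/mol; both barriers are in electronic energy in the gas phase. The last of the three comparisons runs the other way: set against B3LYP-D3(BJ)/def2-SVP, PBE0-D3(BJ)/def2-SVP//B3LYP-D3(BJ)/def2-SVP lowers the barrier, counted from the separated molecules, by 6.6 kcal/mol; both barriers are in electronic energy in the gas phase.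

Four continuum models of solvent close the survey. The barrier, counted from the separated molecules, moves by 0.3 kcal/mol on the way from the gas phase into a conductor-like polarizable continuum model of acetonitrile, at B3LYP-D3(BJ)/def2-SVP, in electronic energy: the two values count as about the same; the barrier, counted from the separated molecules, moves by 0.4 kcal/mol on the way from the gas phase into the SMD (solvation model based on density) continuum model of acetonitrile, at B3LYP-D3(BJ)/def2-SVP, in electronic energy: the two values count as about the same. The remaining pair covers the other solvent. The barrier, counted from the separated molecules, moves by 0.2 kcal/mol on the way from the gas phase into a conductor-like polarizable continuum model of toluene, at B3LYP-D3(BJ)/def2-SVP, in electronic energy: the two values count as about the same; the barrier, counted from the separated molecules, moves by 0.1 kcal/mol on the way from the gas phase into the SMD (solvation model based on density) continuum model of toluene, at B3LYP-D3(BJ)/def2-SVP, in electronic energy: the two values count as about the same.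

The path ends at `COC(/[CH:6]=[CH:4]/[B:2]1OCCO1)OC`, with boron on C4 and hydrogen on C6. The calculation finds a -47.3 kcal/mol reaction energy between the minima at the two ends of the path, in electronic energy at B3LYP-D3(BJ)/def2-SVP in the gas phase. The same path shows a -46.2 kcal/mol reaction energy between the minima at the two ends of the path, in electronic energy at ωB97M-V/def2-TZVP//B3LYP-D3(BJ)/def2-SVP in the gas phase.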